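`C1CC[CH2:2][C@@:7](C2OCCO2)([N+:6](=[O:8])[O-:3])C1`

A: On C7 of the reactant, `C1CC[CH2:2][C@@:7](C2OCCO2)([N+:6](=[O:8])[O-:3])C1`, sit the nitro group, bound through N6, and a five-membered ring with two oxygens, attached through the carbon between those oxygens. C7 is also a member of a six-membered carbon ring, and its neighbour in that ring, C2, bears H2.

B: And the oxygens on N6?

A: O3 carries the negative charge as drawn, O8 the double bond, and N6 the positive charge. The whole step as drawn is `C1CC[CH2:2][C@@:7](C2OCCO2)([N+:6](=[O:8])[O-:3])C1>>[O:8]=[N:6][OH:3].C1CC[CH:2]=[C:7](C2OCCO2)C1`.

B: Which bonds must change?

A: H2-C2 breaks, C7-N6 breaks, H2-O3 forms, and C2-C7 rises to a double bond. The six-membered ring stays a ring, and the ring with two oxygens stays attached to C7.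

B: Name it, then.

A: As drawn, from left to right, this step is a five-centre loss of nitrous acid from a nitroalkane.

B: Where was the geometry found?

A: The saddle point and the minima on both sides were optimised at B3LYP-D3(BJ)/def2-SVP in gas phase. Every other level is a single point on those geometries.

B: So the open questions are these. How high is the saddle point? How far does that number differ from level to level? And what separates the two sides of the reaction?

A: We need a convention before any energy. The level is B3LYP-D3(BJ)/def2-SVP in the gas phase, the energies are given in electronic energy and a barrier is counted from the reactant at its lowest located minimum, unless something else is named.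

B: Give me the shifts before the barriers. What does the change of basis set on the geometry's own functional do?

A: Set against B3LYP-D3(BJ)/def2-SVP, B3LYP-D3(BJ)/6-31G(d)//B3LYP-D3(BJ)/def2-SVP raises the barrier, counted from the reactant at its lowest located minimum, by 1.7 kcal/mol; both barriers are in electronic energy in the gas phase.

B: Now a different functional and a different basis set together.

A: Set against B3LYP-D3(BJ)/def2-SVP, M06-2X/def2-TZVP//B3LYP-D3(BJ)/def2-SVP raises the barrier, counted from the reactant at its lowest located minimum, by 5.2 kcal/mol; both barriers are in electronic energy in the gas phase.

B: There is one more functional, on two basis sets. Take the diffuse one, with the plus in its name, to begin with.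

A: Set against B3LYP-D3(BJ)/def2-SVP, ωB97X-D/6-311+G(d,p)//B3LYP-D3(BJ)/def2-SVP raises the barrier, counted from the reactant at its lowest located minimum, by 3.6 kcal/mol; both barriers are in electronic energy in the gas phase.

B: And the same functional on the basis set of the geometry's own level?

A: Set against B3LYP-D3(BJ)/def2-SVP, ωB97X-D/def2-SVP//B3LYP-D3(BJ)/def2-SVP raises the barrier, counted from the reactant at its lowest located minimum, by 5.6 kcal/mol; both barriers are in electronic energy in the gas phase.

B: Now the barriers themselves, in that same order of levels.

A: Level after level on the same structures (the saddle point and the minima on both sides, from B3LYP-D3(BJ)/def2-SVP), the barrier in electronic energy above the reactant at its lowest located minimum in the gas phase reads 43.7 kcal/mol at B3LYP-D3(BJ)/def2-SVP, 45.4 kcal/mol at B3LYP-D3(BJ)/6-31G(d), 48.9 kcal/mol at M06-2X/def2-TZVP, 47.3 kcal/mol at ωB97X-D/6-311+G(d,p) and 49.3 kcal/mol at ωB97X-D/def2-SVP.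

B: That leaves the two sides of the reaction. Start again from the geometry's own level and keep the order.

A: For the loss of nitrous acid from the reactant, the calculation gives a reaction energy that comes to 27.0 kcal/mol between the separate, relaxed molecules of the two sides, in electronic energy at B3LYP-D3(BJ)/def2-SVP in the gas phase. Next comes a reaction energy that comes to 26.1 kcal/mol between the separate, relaxed molecules of the two sides, in electronic energy at B3LYP-D3(BJ)/6-31G(d)//B3LYP-D3(BJ)/def2-SVP in the gas phase. Then there is a reaction energy that comes to 21.4 kcal/mol between the separate, relaxed molecules of the two sides, in electronic energy at M06-2X/def2-TZVP//B3LYP-D3(BJ)/def2-SVP in the gas phase. After that stands a reaction energy that comes to 23.9 kcal/mol between the separate, relaxed molecules of the two sides, in electronic energy at ωB97X-D/6-311+G(d,p)//B3LYP-D3(BJ)/def2-SVP in the gas phase. Finally there is a reaction energy that comes to 29.4 kcal/mol between the separate, relaxed molecules of the two sides, in electronic energy at ωB97X-D/def2-SVP//B3LYP-D3(BJ)/def2-SVP in the gas phase.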